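`O[C@H]1C[C@@H:7]([OH:4])C1`

Groups at the reacting atoms come first: C7 carries one hydrogen, H7, and the hydroxyl oxygen O4, which carries H4, and both ring neighbours of C7 are methylene groups: `O[C@H]1C[C@@H:7]([OH:4])C1>>[H][H].OC1C[C:7](=[O:4])C1`. The bonds that change in this step: a hydrogen-hydrogen bond forms, a carbon-hydrogen bond breaks, a hydrogen-oxygen bond breaks and a carbon-oxygen single bond becomes a double bond; the members of its class, steps that start from one molecule, drawn from two public data sets and recomputed here, share this pattern. The sorting looks at the changing bonds and at which of them share an atom, at nothing beyond in the molecule; the members hold up to 9 non-hydrogen atoms. The reactant, `O[C@H]1C[C@@H:7]([OH:4])C1`, is a four-membered carbon ring, a diol, with its two hydroxyl groups on ring carbons that share no bond. Each of those two carbons also bears one hydrogen, and both are drawn as stereocentres. No catalyst or second reactant is drawn, and every species is neutral: one molecule goes in and two come out. Worth noting for later: H7 and H4 sit on neighbouring atoms, linked through O4-C7. In this step C7-H7 breaks and O4-H4 breaks, and the two freed hydrogens are joined in the new bond H4-H7. O4-C7 rises to a double bond. At the saddle point the reacting atoms form a ring of four atoms: C7, O4, H4 and H7. The products are dihydrogen, `[H][H]`, and the four-membered ketone `[O:4]=[C:7]1CC(O)C1`, where the new feature is the carbonyl group in the ring: C7 now bears no hydrogen, and O4 is bonded to C7 alone. Geometries from B3LYP-D3(BJ)/def2-SVP; on them electronic energies in the gas phase, barriers from the minimum at the reactant end of the path. At B3LYP/def2-SVP this step's barrier is 86.5 kcal/mol, at B3LYP-D3(BJ)/def2-SVP 85.8 kcal/mol: a move by -0.7 kcal/mol. Of its class 106 steps are computed alike: for them that move has a median of -0.5 kcal/mol, and eight of ten lie between -1.0 kcal/mol and -0.3 kcal/mol: this step lies inside that span. The class's median move is small, -0.5 kcal/mol, so it is the allowance that counts; for a next step computed alike expect the barrier at B3LYP-D3(BJ)/def2-SVP within 0.5 kcal/mol of its barrier at B3LYP/def2-SVP plus the class's median: the sum lay that near in eight of ten or more of the steps counted. Two distances for this step: 0.7 kcal/mol between its barriers at B3LYP/def2-SVP and at B3LYP-D3(BJ)/def2-SVP as they stand, 0.2 kcal/mol once the median is added (86.0 kcal/mol): the latter is within the allowance. This step belongs to the 106 steps counted.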